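Groups as drawn: in `COc1cccc(/[CH:7]=[CH:9]/[CH2:4][SiH3:1])c1>>COc1cccc([C@H:7]([CH:9]=[CH2:4])[SiH3:1])c1`, the left side has a silyl group, Si1 with three hydrogens, on C4, and a benzene ring on C7, with a methoxy group on the ring meta to the side chain. As drawn, from left to right, this step is a 1,3-silyl shift of an allylsilane. The reactant is a chain of three carbons hanging off that ring, C7, C9 and C4 in that order. C7 and C9 carry one hydrogen each and are joined by a trans double bond. C4 is a methylene group between C9 and Si1, and the reactant has no stereocentre. The product is an isomer of the reactant. Its C7 bears the ring, Si1, one hydrogen and C9, four different groups. C7 is a stereocentre there, drawn as one enantiomer. C9 and C4 make up a vinyl group on C7, with C4 as its methylene end. Two bonds at silicon change. The Si1-C7 bond forms and is new on the product side. The Si1-C4 bond breaks and is gone there. Along the carbon chain, C4-C9 rises to a double bond and C9-C7 drops to a single bond. All energies are electronic energies in the gas phase; each reaction energy is taken between the reactant and the product, each at its lowest located minimum; both levels are run on one set of geometries, from B3LYP-D3(BJ)/def2-SVP. From B3LYP/def2-SVP to B3LYP-D3(BJ)/def2-SVP this step's reaction energy goes from 8.4 kcal/mol to 6.1 kcal/mol; the shift is -2.3 kcal/mol. Among the 227 steps counted for this class, the median shift is -2.0 kcal/mol and eight of ten fall between -2.8 kcal/mol and -0.7 kcal/mol; among those counted, this step lies inside that span. With a further step of this class in hand, take 2.0 kcal/mol off the value at B3LYP/def2-SVP, and the result estimates its reaction energy at B3LYP-D3(BJ)/def2-SVP, usually to within 1.3 kcal/mol, as far as that span reaches from the median; that margin is on the change of level alone. On this step: 8.4 kcal/mol less 2.0 kcal/mol gives 6.4 kcal/mol; the value computed at B3LYP-D3(BJ)/def2-SVP is 6.1 kcal/mol, 0.3 kcal/mol away, inside the margin.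

How often such an estimate holds was counted on some computed cases of the class; for further cases it may hold less often.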